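`c1cncc([C:8](COC/[CH:9]=[CH:5]/[CH:3]=[CH2:6])=[CH2:2])c1`

C6-C2 and C9-C8 are the two bonds you have to make in this reaction as drawn: `c1cncc([C:8](COC/[CH:9]=[CH:5]/[CH:3]=[CH2:6])=[CH2:2])c1>>c1cncc([C@@:8]23COC[C@H:9]2[CH:5]=[CH:3][CH2:6][CH2:2]3)c1`. As drawn, from left to right, this step is an intramolecular Diels-Alder reaction.

What is the starting molecule? It is one open chain with a pyridine ring at one end. C8 sits directly on that ring, carries the methylene carbon C2 through a double bond, and also holds a methylene group that leads to an ether oxygen. A second methylene group on the far side of that oxygen reaches C9. From C9 the chain runs on through two double bonds, C5-C9 and C6-C3, with the single bond C3-C5 between them, and C6 is a terminal methylene carbon.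

Does any bond have to break outright? No: what you lose are double bonds. C5-C9 drops to a single bond, C6-C3 drops to a single bond, and C2-C8 drops to a single bond, while C3-C5 rises to a double bond.

And the product? It has two rings that share the new bond C9-C8. The six-membered carbon ring runs through C8, C2, C6, C3, C5 and C9, and C3-C5 is its one double bond. The five-membered ring runs from C8 through a methylene group, the oxygen and the other methylene group to C9.

What sits at the reacting atoms? C8 holds the pyridine ring, C2, C9 and a methylene group of the five-membered ring, and it carries no hydrogen. C9 holds one hydrogen, C5, C8 and the other methylene group. C2 and C6 are both methylene carbons, joined by the new bond C6-C2.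

Both levels are run on one set of geometries, from B3LYP-D3(BJ)/def2-SVP; reaction energies are differences between the reactant and the product, each at its lowest located minimum; all energies are electronic energies in the gas phase. The reaction energy of this step is -25.0 kcal/mol at B3LYP-D3(BJ)/def2-SVP, -19.2 kcal/mol at B3LYP-D3(BJ)/def2-TZVP; the shift is +5.8 kcal/mol. In this class, with 360 steps counted, the median shift is +6.1 kcal/mol and eight of ten fall between +5.0 kcal/mol and +7.9 kcal/mol; among those counted, this step lies inside that span. For a further step in this class, its reaction energy at B3LYP-D3(BJ)/def2-SVP plus 6.1 kcal/mol stands for the one at B3LYP-D3(BJ)/def2-TZVP, usually to within 1.8 kcal/mol, that span's farthest reach from its median; what the margin covers is the shift's spread among the counted steps, not the error of either level. Applied to this step, the rule turns -25.0 kcal/mol into -18.9 kcal/mol (plus 6.1 kcal/mol), where B3LYP-D3(BJ)/def2-TZVP gives -19.2 kcal/mol; the difference, 0.3 kcal/mol, is inside the margin.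

How often such an estimate holds was counted on some computed cases of the class; for further cases it may hold less often.

This step's reaction energy is better taken from ωB97M-V/def2-TZVP, which on the same geometries gives -29.7 kcal/mol.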